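`[CH:3]#[N+:7][S-:4].C[C:1](C)=[CH:5]c1cccnc1`

Bonds to make and break: C3-C5 forms and S4-C1 forms. C5-C1 drops to a single bond. C3-N7 is drawn triple in `[CH:3]#[N+:7][S-:4]`, with a formal plus on N7 and a formal minus on S4, and it is drawn double in the product. The ring that closes holds C1, S4, N7, C3 and C5. C1 carries two methyl groups throughout, and C5 carries one hydrogen and the varied group. Whole step, for reference: `[CH:3]#[N+:7][S-:4].C[C:1](C)=[CH:5]c1cccnc1>>C[C:1]1(C)[S:4][N:7]=[CH:3][C@@H:5]1c1cccnc1`.

The one change in this pair is that group on C5: 3-pyridyl in `C[C:1](C)=[CH:5]c1cccnc1`, pentafluorophenyl in `C[C:1](C)=[CH:5]c1c(F)c(F)c(F)c(F)c1F`. C5 gains a bond, C3-C5, which puts the varied group directly on a reacting atom. C1, at the other end of the old double bond, gains S4-C1.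

Open questions for later me. What does swapping the group do to the barrier? Does C3-C5, the bond at the varied atom, look any different at the transition state? And what about S4-C1, one atom away from the group?

Convention for these notes: barriers are counted from the separated molecules; unless something else is named they are given in electronic energy, in the gas phase, at ωB97M-V/def2-TZVP//B3LYP-D3(BJ)/def2-SVP. Now the swap itself: from the pentafluorophenyl member to the 3-pyridyl member the barrier in electronic energy above the separated molecules at ωB97M-V/def2-TZVP//B3LYP-D3(BJ)/def2-SVP in the gas phase goes down by 1.6 kcal/mol, from 11.6 kcal/mol to 10.0 kcal/mol.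

On to the transition states, bond by bond. For the progress of each bond, bond orders are Wiberg bond orders in the IAO basis, at B3LYP-D3(BJ)/def2-SVP. Start at C5 with C3-C5, then go on to S4-C1, holding the two members side by side: the two members are about the same in the C3-C5 distance, the S4-C1 distance, the share of its change in bond order that C3-C5 has made and the share of its change in bond order that S4-C1 has made, all at the transition state.

Within one member, how do the two new bonds stand against each other? At the transition state of the pentafluorophenyl member, C3-C5 and S4-C1 are about equally far along.

And where on the path does the saddle point sit? The transition state is early in both members.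

Both members end in the same kind of ring, with the varied group still on C5. For the energy of that closure, the reaction energy in electronic energy between the separate, relaxed molecules of the two sides at ωB97M-V/def2-TZVP//B3LYP-D3(BJ)/def2-SVP in the gas phase for the 3-pyridyl member, -51.8 kcal/mol, is lower than that for the pentafluorophenyl member, -49.6 kcal/mol.

A closing look at the barriers: the barrier in electronic energy above the separated molecules at B3LYP-D3(BJ)/def2-SVP in the gas phase for the pentafluorophenyl member, 6.0 kcal/mol, and that for the 3-pyridyl member, 5.2 kcal/mol, are about the same.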